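What do the drawn structures alone settle? In `C=C[C:7]#[N+:9][O-:3]` the carbon C7 carries a vinyl group and is triply bonded to N9, which bears a formal positive charge; O3, with a formal negative charge, sits at the end of that three-atom unit. In `COC(=O)[C:8](Br)=[CH2:5]` the double bond runs from C5, a plain methylene end, to C8, which holds both a bromine atom and a methyl ester group. The product `C=C[C:7]1=[N:9][O:3][C@:8](Br)(C(=O)OC)[CH2:5]1` is a five-membered ring in which C7 is joined to C5 and O3 to C8.

The list of changes can be read off directly. C7-C5 forms and O3-C8 forms. C7-N9 drops to a double bond, and C5-C8 drops to a single bond. The bromine and the ester group stay on C8, which ends as a stereocentre bonded to the ring oxygen.

A sceptic has questions that no drawing answers. Where on the path does the transition state lie? How high is it? Do the two new bonds close in step, or does one of them run in front of the other?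

To answer any of this, terms must be fixed. On the electronic side, by bond order is meant the Wiberg bond order in the IAO basis, by charge the IAO charge. On the energetic side, the level is B3LYP-D3(BJ)/def2-SVP in the gas phase and the energies are given in electronic energy, unless something else is named; a barrier is counted from the complex of the two partners.

Start at the reactant end of the path and look at the two gaps, methylene carbon to nitrile-oxide carbon and oxygen to the bromine-bearing carbon. In the calculation, 1% into the stretch of the path in which the bonds change, the electronic energy at B3LYP-D3(BJ)/def2-SVP in the gas phase stands at 6.4 kcal/mol above the complex of the two partners; C7-C5 is 2.53 Å long (bond order 0.07), O3-C8 is 2.69 Å long (0.04).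

What has to be known next is where the energy reaches its top, and how the same two gaps stand there. The reacting atoms make a ring of five atoms at that place, with the ester carbonyl group s-cis to the reacting C5-C8 double bond. According to the computed path, the transition state comes at 27% of the stretch of the path in which the bonds change. At that point, 27% into the stretch of the path in which the bonds change, the electronic energy at B3LYP-D3(BJ)/def2-SVP in the gas phase stands at 11.7 kcal/mol above the complex of the two partners; C7-C5 is 2.13 Å long (bond order 0.33), O3-C8 is 2.47 Å long (0.16).

How much is a single height worth? The top of this path corresponds to an 11.7 kcal/mol barrier in electronic energy above the complex of the two partners at B3LYP-D3(BJ)/def2-SVP in the gas phase. A second treatment of the energy on the same geometry returns a 15.3 kcal/mol barrier in electronic energy above the complex of the two partners at ωB97M-V/def2-TZVP//B3LYP-D3(BJ)/def2-SVP in the gas phase.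

One question is still open, the one about sequence. It concerns the whole path, so a single point is too narrow a basis; the progress of each new bond has to be located. For the carbon-carbon bond, C7-C5 is half changed at 36% of the stretch of the path in which the bonds change. For the carbon-oxygen bond, O3-C8 is half changed at 65% of that stretch. Is there a break in the path between these two marks? The computed profile says that along the path the bonds change in one stage. As for the sequence itself, along the path O3-C8 lags behind C7-C5.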